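What would you think on seeing these two structures side by side? The forecaster thought of a methyl group walking from one ring carbon to its neighbour. Here is the step, with labels on the reacting atoms: `c1[c:6]([CH3:8])[cH:7][n:1][nH:5]1>>C1=[C+:6][C@H:7]([CH3:8])[N-:1][NH:5]1`. In the reactant `[CH3:8][c:6]1[cH:7][n:1][nH:5]c1` the methyl carbon C8 sits on C6. In the product `[CH3:8][C@H:7]1[C+:6]=C[NH:5][N-:1]1` it sits on C7. So C8-C6 breaks and C8-C7 forms, and the three carbons C6, C7 and C8 make up the small ring of reacting atoms.

How did the forecast go on from there? The forecaster pictured a bridged arrangement in which the methyl carbon would be partly bound to both ring carbons. It reasoned that the ring would have to give up its full conjugation. The forecaster argued that the product, drawn with a positive carbon and a negative nitrogen, should lie at a great height above the reactant when no surroundings could steady the separated charges. The forecaster judged that a methyl group would be a poor migrating group, and it thought that the cationic carbon left behind would get scant support from its neighbour. The barrier was therefore expected to be on the scale of the cost of unmaking the conjugated ring and creating the charges. The forecaster inferred that the transition state should look like the product, so the breaking bond would be the more stretched of the two and the forming bond the tighter one.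

Now you can turn to the calculation, geometry to begin with. What are the two bonds like away from the saddle point? The calculation gives C8-C6 measuring 1.50 Å at the reactant end of the path, and the new bond ends as C8-C7 measuring 1.53 Å at the product end of the path. Where does the methyl carbon stand in between? At the saddle point, C8-C7 at the transition state, 1.81 Å, is shorter than C8-C6, 1.99 Å.

Lengths are one way to look at it; bond orders are another. A word on what these mean here: bond orders are Wiberg bond orders in the IAO basis and charges are IAO charges, at B3LYP-D3(BJ)/def2-SVP. The calculation gives a C8-C7 bond order of 0.58 at the transition state and a C8-C6 bond order of 0.39. How far have the two bonds come? The two forming and breaking bonds have made 61% of their change in bond order on average. On the shape of the route, the path runs in one stage. You may also ask where the charge goes while the methyl group is in transit. The carbon being left is the place to look: the calculation gives C6 with a charge of -0.07 e at the reactant end of the path and then C6 with a charge of -0.33 e at the transition state.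

Now you need energies, and a convention for them: unless something else is named, an energy here is an electronic energy at ωB97M-V/def2-TZVP on geometries from B3LYP-D3(BJ)/def2-SVP in the gas phase, and a barrier is counted from the minimum at the reactant end of the path. How high does the product lie? The calculation gives a reaction energy of 82.1 kcal/mol in electronic energy between the minima at the two ends of the path at ωB97M-V/def2-TZVP//B3LYP-D3(BJ)/def2-SVP in the gas phase. And how high is the saddle point? Across three functionals, the same saddle point gives a barrier in electronic energy above the minimum at the reactant end of the path in the gas phase of 105.1 kcal/mol at B3LYP-D3(BJ)/def2-SVP, 102.3 kcal/mol at M06-2X/def2-TZVP and 101.5 kcal/mol at ωB97M-V/def2-TZVP.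

That leaves the guesses, which you can take one by one. On the forming bond: the blind forecast of 1.85 Å for C8-C7 at the transition state came out 0.04 Å too long, which counts as a hit. On the breaking bond: the forecast of 1.95 Å for C8-C6 came out 0.04 Å too short, which counts as a hit. On the place of the saddle point along the path: the blind forecast that the transition state would be late holds: the transition state is late. On the height of the climb: the blind forecast of 78.0 kcal/mol for the barrier in electronic energy above the minimum at the reactant end of the path at ωB97M-V/def2-TZVP//B3LYP-D3(BJ)/def2-SVP in the gas phase came out 23.5 kcal/mol too low.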